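Which bonds have to be made and broken in `CC(=O)/[CH:5]=[N+:8](/C)[O-:7].CC(=O)OC[C:6]#[C:4]C>>CC(=O)OC[C:6]1=[C:4](C)[C@H:5](C(C)=O)[N:8](C)[O:7]1`? C5-C4 and O7-C6 are the two bonds that form. C5 carries the acetyl group and a hydrogen, and O7 is the oxygen on N8 with the negative formal charge. C4 and C6 are the two ends of the triple bond: C4 carries a methyl group, and C6 carries the methylene group that bears the ester. No bond is drawn as breaking outright. C5-N8 drops to a single bond, and C4-C6 goes from triple to double. In the drawn product, N8 and O7 carry no formal charge, and C6, C4, C5, N8 and O7 make up a ring of five atoms.

The step drawn here, read from left to right, is a 1,3-dipolar cycloaddition of a nitrone to an alkyne.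

On which geometries do the energies stand? The saddle point and the minima on both sides were optimised at B3LYP-D3(BJ)/def2-SVP. At the saddle point the reacting atoms form a ring of five atoms, and the carbonyl group on C5 is s-trans. Every other level here is a single point on those geometries.

Two questions remain open. What does going from the geometry's own level to each other level do to the barrier? And how high is the barrier at each level?

What follows is electronic energy at B3LYP-D3(BJ)/def2-SVP in the gas phase, with each barrier counted from the separated molecules, wherever nothing else is named.

Start with the level that keeps the name of the method and changes the basis set. With B3LYP-D3(BJ)/def2-SVP as the reference, B3LYP-D3(BJ)/def2-TZVP//B3LYP-D3(BJ)/def2-SVP gives a barrier, counted from the separated molecules, that is 5.9 kcal/mol higher, in electronic energy in the gas phase.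

Now take the level that keeps the basis set and changes the method. With B3LYP-D3(BJ)/def2-SVP as the reference, PBE0-D3(BJ)/def2-SVP//B3LYP-D3(BJ)/def2-SVP gives a barrier, counted from the separated molecules, that is 1.1 kcal/mol lower, in electronic energy in the gas phase.

How high, then, is the barrier itself? The geometry's own level yields a barrier that comes to 6.0 kcal/mol in electronic energy above the separated molecules at B3LYP-D3(BJ)/def2-SVP in the gas phase. The single point with the other basis set yields a barrier that comes to 11.9 kcal/mol in electronic energy above the separated molecules at B3LYP-D3(BJ)/def2-TZVP//B3LYP-D3(BJ)/def2-SVP in the gas phase. The single point with the other method yields a barrier that comes to 4.9 kcal/mol in electronic energy above the separated molecules at PBE0-D3(BJ)/def2-SVP//B3LYP-D3(BJ)/def2-SVP in the gas phase.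

What separates the two ends of the path, the two open-chain molecules on one side and the closed ring on the other? In the same order of levels, the geometry's own level yields a reaction energy of -48.6 kcal/mol in electronic energy between the separate, relaxed molecules of the two sides at B3LYP-D3(BJ)/def2-SVP in the gas phase. The single point with the other basis set yields a reaction energy of -40.8 kcal/mol in electronic energy between the separate, relaxed molecules of the two sides at B3LYP-D3(BJ)/def2-TZVP//B3LYP-D3(BJ)/def2-SVP in the gas phase. The single point with the other method yields a reaction energy of -55.7 kcal/mol in electronic energy between the separate, relaxed molecules of the two sides at PBE0-D3(BJ)/def2-SVP//B3LYP-D3(BJ)/def2-SVP in the gas phase.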